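The bonds to be made and broken carry their atom labels in the reaction `C/[CH:8]=[C:6](\[C:7](N)=C/O)[NH2:3]>>C[CH:8](/[C:7](N)=C\O)[C-:6]=[NH2+:3]`. The steps of one class all share one pattern of changing bonds between the same elements; in this step a carbon-carbon bond forms, a carbon-carbon bond breaks, a carbon-nitrogen single bond becomes a double bond and a carbon-carbon double bond becomes a single bond; the members are steps that start from one molecule, taken from a public data set and computed anew. In the steps of one class the same bonds change and the same ones share an atom; the members have at most 10 non-hydrogen atoms. The new bond C7-C8 forms and C7-C6 breaks, and these two bonds share C7, the atom that changes its partner between the neighbouring carbons C6 and C8. The reactant is an open chain of five carbons with two carbon-carbon double bonds, one between C8 and C6 and one from C7 to the terminal carbon. C8 bears a methyl group and one hydrogen. C6 bears the amino nitrogen N3 and is joined by a single bond to C7. C7 bears a second amino group, and its double-bond partner carries a hydroxyl group and one hydrogen. C6-N3 rises to a double bond, and C6-C8 drops to a single bond. At the saddle point, C6, C7 and C8 form a three-membered ring, and N3 lies outside it. In the product C8 is a saturated carbon bearing the methyl group, one hydrogen, C6 and C7. C6 has two neighbours, C8 and N3, and is drawn with a formal negative charge; N3 bears two hydrogens and is drawn with a formal positive charge. In this class one molecule passes through the saddle point; its barriers here are measured from the minimum at the reactant end of the path, at B3LYP-D3(BJ)/def2-SVP, gas phase, on that level's own geometries and harmonic frequencies. At absolute zero the vibrations still hold energy, the zero-point energy; its change up to the saddle point corrects the electronic barrier. -2.1 kcal/mol: that is the correction of this step, whose barrier is 63.5 kcal/mol in electronic energy and 61.4 kcal/mol with zero-point energy. Four in five of 110 counted steps of the class show a correction from -2.6 kcal/mol to -1.6 kcal/mol, median -2.0 kcal/mol; this step's correction lies inside that range. With only the electronic barrier of a further step in hand: take off 2.0 kcal/mol, keep 0.6 kcal/mol as margin; at least four of five counted steps lay inside. On this step the rule predicts 61.5 kcal/mol, the calculation finds 61.4 kcal/mol, 0.1 kcal/mol away, inside the margin.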